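The bonds to be made and broken are read from the reaction as drawn: `C[CH:6]([NH2:3])[CH:2](N)[O:4]N>>C[CH:6]([O:4]N)[CH:2](N)[NH2:3]`. Sorted by what happens to the bonds, this step stands with steps that start from one molecule, from two public data sets, recomputed alike, in which likewise a carbon-nitrogen bond forms, a carbon-oxygen bond forms, a carbon-nitrogen bond breaks and a carbon-oxygen bond breaks. Of a structure only the changing bonds, and which of them have an atom in common, decide on membership; 10 non-hydrogen atoms is the largest member's size. In this step C2-N3 forms and C6-O4 forms; C2-O4 breaks and C6-N3 breaks. The reactant is an open chain of three carbon atoms with no ring and no formal charge. A methyl group stands at one end, C6 in the middle and C2 at the other end. C6 bears one hydrogen and the amino group whose nitrogen is N3. C2 bears one hydrogen, a second amino group and the oxygen O4. O4 is bonded to C2 on one side and to the nitrogen of a third amino group on the other. C6 and C2 are bonded to each other, and N3 and O4 stand on these two neighbouring carbons. At the saddle point the reacting atoms C2, N3, C6 and O4 form a ring of four atoms. What is new in the product is N3 on C2 and O4 on C6: C2 now bears two amino groups beside its hydrogen, and C6 bears an oxygen-linked amino group beside its methyl group and hydrogen. The geometries come from B3LYP-D3(BJ)/def2-SVP; the barriers, electronic energies in the gas phase, count from the minimum at the reactant end of the path. 75.6 kcal/mol at B3LYP/def2-SVP, 75.5 kcal/mol at B3LYP-D3(BJ)/def2-SVP: this step's barrier moves by -0.1 kcal/mol between the two. Eight of ten of the 107 steps of its class computed alike show a move between -0.8 kcal/mol and +0.3 kcal/mol, with a median of -0.2 kcal/mol: this step lies inside that span. A small median move, -0.2 kcal/mol: the allowance is what to mind; take the barrier at B3LYP/def2-SVP of a next step computed alike and add the median of its class; the barrier at B3LYP-D3(BJ)/def2-SVP should lie within 0.6 kcal/mol of that: eight of ten or more of the counted steps lay inside. With nothing added this step's barriers at B3LYP/def2-SVP and at B3LYP-D3(BJ)/def2-SVP lie 0.1 kcal/mol apart; the class's median added gives a sum of 75.4 kcal/mol, 0.1 kcal/mol away: within the allowance. This step is itself among the 107 steps counted.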